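The forecaster could see the structures, the bonds that change, the level, the medium and what was asked. It could see no number from the calculation. I start from the same place, with the drawing: `C=CC[N:4]=[N+:1]=[N-:2].C[C:5](C(=O)C(F)(F)F)=[CH2:3]>>C=CC[N:4]1[N:1]=[N:2][C@@:5](C)(C(=O)C(F)(F)F)[CH2:3]1`. The step drawn here, read from left to right, is a 1,3-dipolar cycloaddition of an azide to an alkene. Partner A is `C=CC[N:4]=[N+:1]=[N-:2]`, which bears N1, N2 and N4, and partner B is `[CH2:3]=[C:5](C)C(=O)C(F)(F)F`, which bears C3 and C5.

I read the drawing atom by atom. N4 carries the allyl chain. C5 carries a methyl group and a carbonyl group, and that carbonyl group bears a trifluoromethyl group. C3 is the bare methylene end. Two bonds form: N4-C3 and N2-C5. C3-C5 drops to a single bond. N4-N1 drops to a single bond as well. The new ring holds five atoms: N4, N1, N2, C5 and C3. That settles the connectivity, and I move on.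

Now the forecaster's reasoning. The forecaster judged partner B to be strongly electron-poor. It expected the azide to act as the electron-rich partner. The forecaster reasoned that the terminal nitrogen N2 would attack the carbon bearing the acyl group. The forecaster expected conjugation between carbonyl and alkene to make the path reasonably favorable. It expected the quaternary centre forming at C5 to push the barrier up. The forecaster expected N2-C5 to be the longer and less developed of the two new bonds. N4-C3, closing on the bare methylene, should be shorter and more advanced. Both distances should stay beyond product bond lengths. The forecaster concluded that exothermic ring formation on an electron-deficient alkene would give an early transition state. It guessed one figure for the barrier and one length for each forming bond.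

Now the calculation, geometry to begin with. I fix the finished ring as my reference: it has an N4-C3 distance of 1.46 Å at the product end of the path and an N2-C5 distance of 1.52 Å. Next I go to the saddle point. The optimised structure has a single imaginary frequency of 402i cm-1. Along the path the bonds change in one stage.

I take the bond to the methylene end. The saddle point has an N4-C3 distance of 1.99 Å at the transition state. The forecast of 2.15 Å for N4-C3 is 0.16 Å longer than the calculated value.

I take the bond to the substituted carbon. Here the saddle point has an N2-C5 distance of 2.37 Å. The forecast of 2.45 Å for N2-C5 is 0.08 Å longer than the calculated value and counts as a hit.

How far have the bonds come? Bond orders are Wiberg bond orders in the IAO basis and charges are IAO charges, at B3LYP-D3(BJ)/def2-SVP. N4-C3 has covered 42% of the way to its product bond order at the transition state. N2-C5 has covered 25% of the way to its product bond order. Among the bonds already in place, the saddle point has C3-C5 with a bond order of 1.44 and N4-N1 with a bond order of 1.42. The two forming bonds have made 34% of their change in bond order on average. The blind forecast that the transition state would be early holds: this is an early transition state.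

My final question is the energy. What follows is electronic energy at ωB97M-V/def2-TZVP on geometries from B3LYP-D3(BJ)/def2-SVP in the gas phase wherever nothing else is named, with each barrier counted from the complex of the two partners. The ring closure comes with a reaction energy in electronic energy between the minima at the two ends of the path at ωB97M-V/def2-TZVP//B3LYP-D3(BJ)/def2-SVP in the gas phase that comes to -24.6 kcal/mol. The climb to the saddle point comes out as a barrier in electronic energy above the complex of the two partners at ωB97M-V/def2-TZVP//B3LYP-D3(BJ)/def2-SVP in the gas phase that comes to 17.6 kcal/mol. The blind forecast of 17.0 kcal/mol for the barrier in electronic energy above the complex of the two partners at ωB97M-V/def2-TZVP//B3LYP-D3(BJ)/def2-SVP in the gas phase lies 0.6 kcal/mol under the calculated value and counts as a hit.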